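In `[CH:1]#[N+:6][S-:3].C[C:9](C)=[CH:2]c1cccnc1>>C[C:9]1(C)[CH:1]=[N:6][S:3][C@@H:2]1c1cccnc1`, the bonds to be made are C1-C9 and S3-C2, and no pair of atoms bonded on the left stands unbonded on the right. As drawn, from left to right, this step is a 1,3-dipolar cycloaddition of a nitrile sulfide to an alkene. The nitrile sulfide is a chain of three atoms, C1, N6 and S3, with a triple bond C1-N6, a formal positive charge on N6 and a formal negative charge on the terminal S3. C1 carries one hydrogen and no other substituent. The alkene has its double bond between C9 and C2. C9 carries two methyl groups, and C2 carries one hydrogen and a pyridine ring, attached through a ring carbon. The carbon end of the chain, C1, bonds to C9, the alkene carbon with the two methyl groups. The sulfur end, S3, bonds to C2, the alkene carbon with the pyridine ring. The product is neutral and has a new five-membered ring. Its ring atoms run C1, N6, S3, C2, C9. C1-N6, triple on the reactant side, is a double bond in the product, and C9-C2 drops to a single bond. C9 is now a quaternary carbon, and C2 is a stereocentre, drawn as one configuration. The geometries, the harmonic frequencies and the energies all come from one level, B3LYP-D3(BJ)/def2-SVP in the gas phase; the class is one in which two molecules become one; both reaction energies are taken between the separate, relaxed molecules of the two sides, the reactant side's energy being taken off the product side's; 298.15 K, every species an ideal gas at 1 atm. This step has an electronic reaction energy of -43.4 kcal/mol; in free energy it stands at -26.4 kcal/mol: a correction of +17.0 kcal/mol. Two molecules end as one, so free motion has turned into vibration: the entropy term alone comes to +14.0 kcal/mol; the rest of the correction, +3.0 kcal/mol, is zero-point energy and thermal enthalpy. Leaving the class aside and counting all 22,021 computed steps in which two molecules become one, none larger than 28 non-hydrogen atoms, +18.1 kcal/mol is the median correction, and from +16.1 kcal/mol to +19.7 kcal/mol lie four in five; where no class is known, add 18.1 kcal/mol to the electronic reaction energy and keep a margin of 2.0 kcal/mol. The margin is too narrow for some kinds of joining, though, whose correction is only about 15 kcal/mol. The 792 steps counted for this class have their median correction at +17.5 kcal/mol, and four in five of the corrections lie between +16.2 kcal/mol and +18.8 kcal/mol; the step told here stands inside that range. To estimate the reaction energy in free energy of a further step of this class, add 17.5 kcal/mol to its electronic reaction energy and allow 1.3 kcal/mol (how far that range reaches from its median); such a margin covers the correction alone and says nothing of how accurate either reaction energy is. For this step the coarser estimate is -25.3 kcal/mol, the computed value -26.4 kcal/mol: 1.1 kcal/mol away, inside the coarser rule's margin of 2.0 kcal/mol. By the class's median, -43.4 kcal/mol plus 17.5 kcal/mol, the estimate for this step is -25.9 kcal/mol: a gap of 0.5 kcal/mol to the computed -26.4 kcal/mol, inside the class's margin of 1.3 kcal/mol; here the class's rule comes nearer. On the same geometries the more reliable ωB97M-V/def2-TZVP gives this step an electronic reaction energy of -51.4 kcal/mol.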